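Notes to self, one step. The forecaster could see the structures, the bonds that change, the level, the medium and the question asked. It could see no number of the calculation.

Here is the drawing: `C[C:3]#[N+:9][CH2-:7].C[C:1]#[C:2]C1CCC1>>C[C:3]1=[N:9][CH2:7][C:1](C)=[C:2]1C1CCC1`.

The step drawn here, read from left to right, is a 1,3-dipolar cycloaddition of a nitrile ylide to an alkyne.

Partner A is `[CH2-:7][N+:9]#[C:3]C`, which bears C3, C7 and N9, and partner B is `C[C:1]#[C:2]C1CCC1`, which bears C1 and C2.

Reading partner A off the page: C3 carries a methyl group and is joined to N9, and N9 is joined to the methylene end C7. N9 bears the positive formal charge and C7 the negative one. Partner B is an alkyne with a methyl group on C1 and a cyclobutyl group on C2. C3-C2 forms and C7-C1 forms, in the same step. The product holds a five-membered ring with one carbon-nitrogen double bond and one carbon-carbon double bond.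

The forecaster reasoned that partner A should be among the most reactive of the common dipoles. It expected the frontier orbital to sit mainly on the methylene end, and that C7-C1 should lead for this reason, but that premise is probably mistaken: in a simple nitrile ylide the HOMO is usually at least as large on the nitrile carbon, here C3. The forecaster judged that partner B should be neither activated nor strongly polarized. That should give a larger orbital gap than an electron-poor partner would. The cyclobutyl group next to the methyl-bearing C3 should hold C3-C2 back and should raise the barrier slightly. The forecaster inferred its barrier figure from the gap and the cyclobutyl group. The forecaster reasoned that a strongly exothermic step should have an early transition state, with both forming bonds still long. It expected C7-C1 to be the shorter of the two and C3-C2 the longer.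

Now the calculation, geometry to begin with. The optimised structure has C3-C2 at 2.47 Å at the transition state. The forecast of 2.48 Å for C3-C2 is 0.01 Å longer than the calculated value and counts as a hit.

The partner bond across the ring comes out with C7-C1 at 2.47 Å. On this distance, the forecast of 2.22 Å for C7-C1 is 0.25 Å shorter than the calculated value.

One note on terms: the charges are IAO charges and the bond orders are of Wiberg's kind, in the IAO basis, at B3LYP-D3(BJ)/def2-SVP.

The saddle point carries a C3-C2 bond order of 0.20 at the transition state and a C7-C1 bond order of 0.21. In terms of progress, C3-C2 has made 18% of its change in bond order, and C7-C1 has made 20% of its change in bond order. The two forming bonds have made 19% of their change in bond order on average. The bonds already present in the partners show a C2-C1 bond order of 2.56 and a C7-N9 bond order of 1.45.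

The blind forecast that the transition state would be early holds: the transition state is early. The path runs in one stage, and at the transition state, C7-C1 and C3-C2 are about equally far along.

Charge next: partner A has given up 0.10 e of charge at the transition state, and partner B has taken up 0.10 e of charge at the transition state.

Then the energies, with the convention written down once: unless something else is named, an energy here is an electronic energy at ωB97M-V/def2-TZVP on geometries from B3LYP-D3(BJ)/def2-SVP in the gas phase, and a barrier is counted from the complex of the two partners.

Looking at the frontier orbitals of the two molecules, the gap from the HOMO of partner A to the LUMO of partner B at B3LYP-D3(BJ)/def2-SVP, 6.6 eV, and the gap from the HOMO of partner B to the LUMO of partner A at B3LYP-D3(BJ)/def2-SVP, 6.5 eV, are about the same.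

Across the whole step the calculation has a reaction energy of -90.2 kcal/mol in electronic energy between the minima at the two ends of the path at ωB97M-V/def2-TZVP//B3LYP-D3(BJ)/def2-SVP in the gas phase.

What does it cost to bend the partners into shape? The electronic distortion energy of partner B at B3LYP-D3(BJ)/def2-SVP in the gas phase, 8.4 kcal/mol, is smaller than that of partner A, 10.7 kcal/mol. Once bent, they feel an electronic interaction energy of -11.2 kcal/mol between the two distorted partners at the transition state at B3LYP-D3(BJ)/def2-SVP in the gas phase. The 10.7 kcal/mol of electronic energy to distort partner A, the 8.4 kcal/mol of electronic energy to distort partner B and the electronic interaction energy of -11.2 kcal/mol between them add up to the barrier of 7.9 kcal/mol in electronic energy above the separated molecules at B3LYP-D3(BJ)/def2-SVP in the gas phase.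

For the climb out of the complex, the calculation gives a 14.0 kcal/mol barrier in electronic energy above the complex of the two partners at ωB97M-V/def2-TZVP//B3LYP-D3(BJ)/def2-SVP in the gas phase. The blind forecast of 13.0 kcal/mol for the barrier in electronic energy above the complex of the two partners at ωB97M-V/def2-TZVP//B3LYP-D3(BJ)/def2-SVP in the gas phase lies 1.0 kcal/mol under the calculated value and counts as a hit.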